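In the step `c1cc(c([c:7]c1N(C(c1c(c(Cl)cc(c1)Cl)O)=O)C[CH:2]=[CH2:9])C#N)Oc1ccc(cc1)Cl>>[c:7]12[CH2:9][CH:2]CN(c1ccc(Oc1ccc(cc1)Cl)c2C#N)C(c1c(O)c(cc(Cl)c1)Cl)=O`, how close must C7 come to C9 at the saddle point, and how high is the barrier?

What happens here is an attack of an aryl radical on an allyl group that closes a six-membered ring.

In the reactant C7 is an aryl carbon that carries no hydrogen and bears the unpaired electron. It stands between the carbon bearing the cyano group and the carbon bearing the amide nitrogen. That nitrogen also carries the allyl group and a benzoyl group with two chlorines and a hydroxyl group on its ring. The aryl ring has a chlorophenoxy group on the carbon next to the cyano carbon. In the allyl group, C2 is the inner carbon of the double bond and C9 is its terminal methylene carbon. One bond forms, C9-C7, and C9-C2 drops to a single bond. The new ring holds C7, C9, C2, the methylene carbon on nitrogen, the nitrogen and the aryl carbon bearing it, and in the product the unpaired electron stands on C2.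

How far apart are C9 and C7 at the saddle point, and how much has the double bond stretched there? The reactant has C9-C2 of length 1.32 Å at the reactant end of the path. The transition state shows a C9-C7 length of 2.41 Å at the transition state and C9-C2 at 1.34 Å at the saddle point. The product has C9-C7 measuring 1.51 Å at the end of the path and C9-C2 at 1.49 Å in the path's last minimum.

The structures and energies were produced by a neural network potential, OrbMol v2. For the energies, gas-phase electronic energy is meant, measured from the starting minimum.

How high is the climb to this transition state? The calculation yields a 1.6 kcal/mol barrier. And where does the step finish? Its balance is a reaction energy of -43.1 kcal/mol, from one end of the path to the other. The barrier is that of one initial conformer. The potential was fitted to ωB97M-V in def2-TZVPD.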